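`[N-:1]=[N+:6]=[O:4].C[Si](C)(C)OC[C:9]#[CH:2]`

A trimethylsilyl ether arm sits on C9 through a methylene group, and a hydrogen sits on C2, in the step as drawn: `[N-:1]=[N+:6]=[O:4].C[Si](C)(C)OC[C:9]#[CH:2]>>C[Si](C)(C)OC[c:9]1[o:4][n:6][n:1][cH:2]1`.

As drawn, from left to right, this step is a 1,3-dipolar cycloaddition of nitrous oxide to an alkyne.

The left side has two molecules. Nitrous oxide, `[N-:1]=[N+:6]=[O:4]`, is a chain of three atoms: N1 at one end carries the formal negative charge, N6 in the middle carries the formal positive charge, and O4 stands at the other end. The second molecule, `C[Si](C)(C)OC[C:9]#[CH:2]`, is an alkyne with its triple bond between C9 and C2. The right side has one molecule, `C[Si](C)(C)OC[c:9]1[o:4][n:6][n:1][cH:2]1`, and its ring has five atoms, two of them carbon, two nitrogen and one oxygen.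

Two bonds are new on the product side. O4-C9 joins the oxygen end of nitrous oxide to the carbon that bears the arm, and N1-C2 joins the nitrogen end to the carbon that bears the hydrogen. As drawn, no bond is gone outright, and no atom leaves either molecule. O4-N6 drops to a single bond. C9-C2, a triple bond on the left, is a ring bond on the right. The formal charges of N1 and N6 are gone from the product.

Each reaction energy is the difference between the separate, relaxed molecules of the two sides: what the product side has, less what the reactant side has; the class is one in which two molecules become one; the geometries, the harmonic frequencies and the energies all come from one level, B3LYP-D3(BJ)/def2-SVP in the gas phase.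

The correction of this step is +3.5 kcal/mol: its reaction energy is -47.2 kcal/mol in electronic energy and -43.7 kcal/mol with zero-point energy.

Zero-point energy is what vibrations hold even at absolute zero; one molecule made from two has more vibrations than the two had together.

For the 22,029 computed steps of whatever class in which two molecules become one, the largest with 28 non-hydrogen atoms, the correction has a median of +4.5 kcal/mol, and four in five lie between +3.4 kcal/mol and +5.6 kcal/mol; for a similar step of a class not counted here: add 4.5 kcal/mol to its electronic reaction energy; margin 1.1 kcal/mol. That margin comes from the classes counted, most of them cycloadditions, and holds less often outside them.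

+3.5 kcal/mol is the median correction of 56 counted steps of this one class; four in five of them lie from +3.2 kcal/mol to +3.9 kcal/mol; the step told here stands inside that range.

The finer rule puts the reaction energy with zero-point energy of a further step of the class at its electronic reaction energy plus 3.5 kcal/mol, margin 0.4 kcal/mol (how far that range reaches from its median); what the margin covers is the correction's spread, not the error of a reaction energy.

This step by the coarser rule: -42.7 kcal/mol, against -43.7 kcal/mol from the calculation, a gap of 1.0 kcal/mol, inside that rule's margin of 1.1 kcal/mol.

The class's rule on this step: -47.2 kcal/mol plus 3.5 kcal/mol gives -43.7 kcal/mol, which is the computed value to the tenth; of the two the class's rule lands nearer.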